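Student: How far does the barrier of this step depend on the way it is calculated, and what do I allow for on the next one of its kind?

Tutor: Let us take it patiently, and start with the groups at the reacting atoms in `C/[N+:5]([CH2-:9])=[CH:4]/C#N.C/[CH:2]=[CH:3]/[N+](=O)[O-]>>C[N:5]1[CH2:9][C@H:3]([N+](=O)[O-])[C@@H:2](C)[C@H:4]1C#N`: a cyano group on C4, a methyl group on N5, a methyl group on C2 and a nitro group on C3.

As drawn, from left to right, this step is a 1,3-dipolar cycloaddition of an azomethine ylide to an alkene.

The ylide is `C/[N+:5]([CH2-:9])=[CH:4]/C#N`. Its nitrogen, N5, carries a positive charge and a methyl group. On one side N5 is bonded to C9, a methylene end with a negative charge. On the other side a double bond joins N5 to C4, which bears one hydrogen and the cyano group. The alkene is `C/[CH:2]=[CH:3]/[N+](=O)[O-]`. Its double bond joins C2 and C3. C2 bears a methyl group and one hydrogen, C3 bears the nitro group and one hydrogen, and the methyl and nitro groups are drawn trans across the double bond.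

Now look at what has to change. Two bonds form: C4-C2 joins the cyano-bearing end of the ylide to the methyl-bearing carbon of the alkene, and C9-C3 joins the methylene end to the nitro-bearing carbon. In the same step, C2-C3 and C4-N5 each drop to a single bond.

The product is `C[N:5]1[CH2:9][C@H:3]([N+](=O)[O-])[C@@H:2](C)[C@H:4]1C#N`. What is new in it is a five-membered ring of N5, C9, C3, C2 and C4. N5 is now a neutral ring nitrogen, and C2, C3 and C4 are drawn as three stereocentres.

Counted from the complex of the two partners: electronic energies, gas phase, geometries from B3LYP-D3(BJ)/def2-SVP throughout. At B3LYP-D3(BJ)/def2-SVP the saddle point lies 8.1 kcal/mol below the separated molecules and above the complex to which they first bind, 14.0 kcal/mol below them: the barriers here count from that complex. Keep basis-set superposition in mind: with a double-zeta basis, partners that sit close use each other's basis functions, so the complex and the saddle point both come out a few kcal/mol too low relative to the separated molecules. This step's barrier reads 5.9 kcal/mol at B3LYP-D3(BJ)/def2-SVP and 6.1 kcal/mol at ωB97M-V/def2-TZVP, a move by +0.2 kcal/mol. Among the 308 steps of its class computed alike the median move is +1.5 kcal/mol; between +0.4 kcal/mol and +2.5 kcal/mol lie eight of ten: this step lies under the lower end of that span. What to allow for on a next step of this class computed alike: 1.1 kcal/mol around the barrier at B3LYP-D3(BJ)/def2-SVP with the class's median added, as in eight of ten or more of these steps. For this step the sum did not come within the allowance: 7.4 kcal/mol, 1.3 kcal/mol from its barrier at ωB97M-V/def2-TZVP; without the median added the miss is 0.2 kcal/mol; this step is one of the 308 steps counted.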